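`C[CH2:9]C.N[N:2](N)[CH:7]=O`

Two methyl groups and one further hydrogen sit on C9 beside H9, two amino groups sit on N2 beside C7, and C7 bears a doubly bonded oxygen and a hydrogen in the reaction as drawn: `C[CH2:9]C.N[N:2](N)[CH:7]=O>>C[CH:9](C)[CH:7]=O.N[NH:2]N`. The steps of one class all share one pattern of changing bonds between the same elements; in this step a carbon-carbon bond forms, a hydrogen-nitrogen bond forms, a carbon-hydrogen bond breaks and a carbon-nitrogen bond breaks; the members are steps that start from two molecules, taken from a public data set and computed anew. Of a structure only the changing bonds, and which of them have an atom in common, decide on membership; 10 non-hydrogen atoms is the largest member's size.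

What are the two molecules? `C[CH2:9]C` is propane, with C9 as the middle carbon of its chain and H9 as one of the two hydrogens on that carbon. `N[N:2](N)[CH:7]=O` is a chain of three nitrogens, and N2, its middle atom, bears the formyl group through C7.

Which bonds change? In propane, C9-H9 breaks. In the nitrogen chain, N2-C7 breaks. C9-C7 forms between the two molecules, and so does H9-N2.

What do the reacting atoms make at the saddle point? C9, H9, N2 and C7 form a ring of four atoms there.

What is new in the products? `C[CH:9](C)[CH:7]=O`, isobutyraldehyde, has the new C9-C7 bond: C9 now bears the formyl group, two methyl groups and one hydrogen. `N[NH:2]N`, triazane, has the new H9-N2 bond: N2 now bears the former H9 and two amino groups.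

Both barriers count from the separated molecules, at B3LYP-D3(BJ)/def2-SVP in the gas phase, with geometries and harmonic frequencies of that level; in this class two molecules meet at the saddle point. Zero-point energy is what a molecule's vibrations keep at absolute zero; a barrier takes in its change from starting point to saddle point. The electronic barrier of this step, 71.6 kcal/mol, becomes 69.4 kcal/mol with zero-point energy: the correction amounts to -2.2 kcal/mol. 130 of this class's steps give a median correction of -1.6 kcal/mol; their middle four fifths span -2.6 kcal/mol to -0.4 kcal/mol; the step told here lies inside that range. On a further step of the class take 1.6 kcal/mol off the electronic barrier and keep a margin of 1.2 kcal/mol: that held in at least four of five counted steps. What the median correction gives here, 70.0 kcal/mol, misses the computed 69.4 kcal/mol by 0.6 kcal/mol: inside the margin.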